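What happens to the bonds when carbamic acid meets propene in this step, and how high is its barrier?

Start with the groups on the reacting atoms, read from the drawing: `N[C:9](=O)[OH:3].C[CH:8]=[CH2:1]>>C[C@H:8]([OH:3])[CH2:1][C:9](N)=O`. What changes in this step is this: a carbon-carbon bond forms, a carbon-oxygen bond forms, a carbon-oxygen bond breaks and a carbon-carbon double bond becomes a single bond; the class of this step holds steps that start from two molecules, taken from a public data set and computed anew, that share one pattern of such changes with it. The sorting looks at the changing bonds and at which of them share an atom, at nothing beyond in the molecules; the members hold up to 10 non-hydrogen atoms.

Carbamic acid supplies C9, its carbonyl carbon, which bears an amino group, a doubly bonded oxygen and a hydroxyl group through O3. Propene supplies the double bond C8-C1: C8 carries a methyl group and one hydrogen, and C1 is the methylene end with two hydrogens.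

Now read the labels across the arrow. C1-C9 forms, joining the methylene end of propene to the carbonyl carbon. C9-O3 breaks, and the hydroxyl oxygen leaves the acid carbon. C8-O3 forms at the methyl-bearing carbon of propene. C8-C1 drops to a single bond. At the saddle point the reacting atoms C1, C8, O3 and C9 form a ring of four atoms. The new molecule, `C[C@H:8]([OH:3])[CH2:1][C:9](N)=O`, is a hydroxy amide: C8, drawn as a stereocentre, now bears the hydroxyl group, and C9 bears C1 where O3 stood, so the carbonyl carbon is an amide carbon.

In this class two molecules meet at the saddle point; its barriers here are measured from the separated molecules, at B3LYP-D3(BJ)/def2-SVP, on that level's own geometries and harmonic frequencies, each gas ideal at 1 atm, 298.15 K. Three terms lead from the electronic barrier to the free energy of activation: zero-point energy, thermal enthalpy, and minus the temperature times the entropy, each as a change. This step's barrier goes from 60.4 kcal/mol in electronic energy to 72.7 kcal/mol in free energy: by +12.3 kcal/mol. Taken alone the entropy term amounts to +12.9 kcal/mol; joining two freely moving molecules into one unit at the saddle point trades translation and rotation for vibration. 170 steps of the class are counted: their median correction is +12.6 kcal/mol, and four of five run from +9.8 kcal/mol to +14.2 kcal/mol; this step's correction lies inside that range. Adding 12.6 kcal/mol to the electronic barrier of each of these steps gave the one in free energy to within 2.8 kcal/mol in at least four cases in five: the margin to keep. For this step the sum is 73.0 kcal/mol, the computed barrier 72.7 kcal/mol: a gap of 0.3 kcal/mol, inside the margin.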